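`CC(C)C/[CH:8]=[CH:6]/[CH2:5][SiH:7](C)C>>CC(C)C[C@H:8]([CH:6]=[CH2:5])[SiH:7](C)C`

`CC(=O)O/[CH:8]=[CH:6]/[CH2:5][SiH:7](C)C>>CC(=O)O[C@H:8]([CH:6]=[CH2:5])[SiH:7](C)C`

As drawn, from left to right, either reaction is a 1,3-silyl shift of an allylsilane.

What stays the same in both reactions is the allyl frame of three carbons, C5, C6 and C8, with a dimethylsilyl group on the methylene carbon C5. The silicon atom Si7 carries one hydrogen and two methyl groups, and all three stay on it from reactant to product. In each reactant a double bond joins C8 and C6, drawn trans, and a single bond joins C6 and C5. In both reactions the Si7-C8 bond forms and the Si7-C5 bond breaks. C5-C6 rises to a double bond, and C6-C8 drops to a single bond. The one group that is changed sits on C8, directly on the atom that takes up the silicon. In the isobutyl member this group is an isobutyl chain, attached through its methylene carbon. In the acetoxy member it is an acetoxy group, attached through the single-bonded oxygen of the ester. Each product ends in a vinyl group, with C5 as its methylene end. Its C8 is a stereocentre as drawn, bearing one hydrogen, the vinyl carbon C6, the silicon Si7 and the varied group.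

The numbers compared are electronic energies in the gas phase; which barrier is the lower is said only for gaps over 1.0 kcal/mol; the energies at both levels rest on the geometries optimised at B3LYP-D3(BJ)/def2-SVP; the two barriers have the same kind of zero: the reactant at its lowest located minimum.

The isobutyl member's barrier stands at 51.3 kcal/mol and the acetoxy member's at 54.6 kcal/mol at B3LYP-D3(BJ)/def2-SVP: the two lie 3.3 kcal/mol apart, and the isobutyl member has the lower barrier.

At ωB97M-V/def2-TZVP the barrier is 48.9 kcal/mol for the isobutyl member and 53.8 kcal/mol for the acetoxy member: the two lie 4.9 kcal/mol apart, and the isobutyl member has the lower barrier.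

Between B3LYP-D3(BJ)/def2-SVP and ωB97M-V/def2-TZVP the two barriers move by -2.4 kcal/mol (the isobutyl member) and -0.8 kcal/mol (the acetoxy member); the acetoxy member's barrier less the isobutyl member's makes a gap of +3.3 kcal/mol before the change and of +4.9 kcal/mol after, a move of 1.6 kcal/mol.

Over 257 counted pairs, made of 198 reactions of this class, 0.8 kcal/mol is the median size of a barrier's move and 0.5 kcal/mol that of a gap's; eight of ten gaps move by 1.5 kcal/mol or less; 166 of the pairs have a gap that is called at B3LYP-D3(BJ)/def2-SVP: at ωB97M-V/def2-TZVP the order is kept in 142 of these, turned round in none and too close to call in 24; the class's count takes in this pair too.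

When a further pair of the class is taken up, the gap at B3LYP-D3(BJ)/def2-SVP carries over to ωB97M-V/def2-TZVP as it is, within 1.5 kcal/mol in eight cases of ten; the barriers themselves move somewhat further: 0.8 kcal/mol in the median against 0.5 kcal/mol, less than twice as far; how true either level is lies outside these numbers.

With 1.6 kcal/mol, the move of this pair's gap lies beyond the allowance of 1.5 kcal/mol; the pair's order holds: the isobutyl member has the lower barrier at B3LYP-D3(BJ)/def2-SVP and at ωB97M-V/def2-TZVP.

How often such an estimate holds was counted on some computed cases of the class; for further cases it may hold less often.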